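Start with what is drawn. The reactant `C[c:6]1[cH:4]cc[nH:9]1` is a five-membered ring with one nitrogen, N9, which carries a hydrogen. C6 sits next to N9 and bears the methyl group. C4 is the ring carbon on the other side of C6, and it holds the hydrogen H4. With labels the step is `C[c:6]1[cH:4]cc[nH:9]1>>C[C@H:6]1[C-:4]=C[CH+][NH:9]1`. In the product `C[C@H:6]1[C-:4]=C[CH+][NH:9]1` the former H4 stands on C6, beside the methyl group, and C6 has four single bonds. C4 is left with a formal negative charge, and the ring carbon next to N9 on the other side is drawn with a formal positive charge. Two bonds are at stake: C6-H4 forms and C4-H4 breaks. H4, C4 and C6 make up a ring of three atoms at the transition state.

What would one expect from these drawings alone? The forecaster reasoned that a hydrogen moving between two neighbouring carbons should pass through a bridged arrangement with only partial bonding to each carbon. It reasoned that such a shift should be costly in a neutral closed-shell molecule, and that breaking up the ring's cyclic pi system should add to the cost. The forecaster judged the step to be strongly uphill, and it therefore expected a late transition state. The forecaster thought that H4 would have to loosen from C4 before it could bridge toward C6, so that C4-H4 should change before C6-H4. It expected a single passage over one saddle point, without a hidden second phase.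

Now the path itself, from the reactant end. Two conventions are needed: bond orders are Wiberg bond orders in the IAO basis, and the level is B3LYP-D3(BJ)/def2-SVP in the gas phase and the energies are given in electronic energy, unless something else is named; a barrier is counted from the minimum at the reactant end of the path.

The thing to look at on the way up is where H4 stands between its two carbons. 23% into the stretch of the path in which the bonds change, the electronic energy at B3LYP-D3(BJ)/def2-SVP in the gas phase stands at 63.9 kcal/mol above the minimum at the reactant end of the path; C6-H4 is 1.52 Å long (bond order 0.17), C4-H4 is 1.20 Å long (0.75).

Next to ask is where the top of the climb lies. The calculation puts it as follows: the transition state lies at 53% of the stretch of the path in which the bonds change. There the calculation gives a barrier of 76.4 kcal/mol in electronic energy above the minimum at the reactant end of the path at B3LYP-D3(BJ)/def2-SVP in the gas phase. Energies on the same geometries give a barrier of 72.8 kcal/mol in electronic energy above the minimum at the reactant end of the path at ωB97M-V/def2-TZVP//B3LYP-D3(BJ)/def2-SVP in the gas phase. On the height, the blind forecast of 68.0 kcal/mol for the barrier in electronic energy above the minimum at the reactant end of the path at B3LYP-D3(BJ)/def2-SVP in the gas phase came out 8.4 kcal/mol too low. On the position of the saddle point, the blind forecast that the transition state would be late holds: judged by how far the bond changes have come, the transition state is late.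

How do the two bonds to H4 stand relative to each other at the top? According to the calculation, C4-H4 and C6-H4 are about equally far along at the transition state. The midpoints of the two changes can be read as well: C4-H4 reaches half of its change at 42% of the stretch of the path in which the bonds change, and C6-H4 reaches half of its change at 45% of that stretch. On the sequence, the blind forecast that C4-H4 would change before C6-H4 along the path stays open: the calculation does not settle it. On the form of the path, the forecast that the path would run in one stage holds: along the path the bonds change in one stage.

What remains is the product end, where H4 should be looked for on C6 and the energy read against the starting ring. 100% into the stretch of the path in which the bonds change, the electronic energy at B3LYP-D3(BJ)/def2-SVP in the gas phase stands at 71.6 kcal/mol above the minimum at the reactant end of the path; C6-H4 is 1.12 Å long (bond order 0.85), C4-H4 is 1.90 Å long (0.06).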